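Here is the step as drawn: `[H]/N=[CH:2]\[N:8](N)[C@@H:5](N)[CH:7]=C>>N/[N:8]=[CH:5]\N.[H]/N=[CH:2]\[CH:7]=C`. The steps of one class all share one pattern of changing bonds between the same elements; in this step a carbon-carbon bond forms, a carbon-carbon bond breaks, a carbon-nitrogen bond breaks and a carbon-nitrogen single bond becomes a double bond; the members are steps that start from one molecule, taken from two public data sets and computed anew. Membership goes by the changing bonds and by which of them share an atom, not by what else the molecule bears; the largest member has 10 non-hydrogen atoms.

Start with what sits on the reacting atoms. C2 is an imine carbon: it carries one hydrogen, a double bond to an imine nitrogen and a single bond to N8. N8 carries an amino group and no hydrogen, and it links C2 to C5. C5 is the stereocentre of the molecule, with a hydrogen, a second amino group, N8 and C7 on it. C7 is the inner carbon of a vinyl group, with one hydrogen and a double bond to a terminal methylene. C2 and C7 stand at the two ends of the chain C2, N8, C5, C7. At the saddle point these four reacting atoms form a ring. The C5-C7 bond breaks, the N8-C2 bond breaks, the C2-C7 bond forms, and C5-N8 rises to a double bond. Two molecules come out of the one. In the first, C2 bears C7 in place of N8. In the second, C5 is a flat imine-type carbon with a hydrogen and an amino group, its stereocentre gone, and N8 bears its amino group across the new double bond.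

In this class one molecule passes through the saddle point; level, geometries and harmonic frequencies: B3LYP-D3(BJ)/def2-SVP, gas phase; both barriers count from the minimum at the reactant end of the path. Zero-point energy is what a molecule's vibrations keep at absolute zero; a barrier takes in its change from starting point to saddle point. This step's barrier is 79.6 kcal/mol in electronic energy and 76.2 kcal/mol with zero-point energy: a correction of -3.4 kcal/mol. Among 151 steps of this class the correction runs from -4.2 kcal/mol to -2.4 kcal/mol in four cases of five, with -3.2 kcal/mol as its median; the step told here lies inside that range. To estimate a further step of this class, take 3.2 kcal/mol off its electronic barrier and expect to be within 1.0 kcal/mol, as for at least four in five counted steps. Here: 76.4 kcal/mol with the median correction, 76.2 kcal/mol by the calculation: 0.2 kcal/mol apart, inside the margin.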